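`CCC[C:9]([C-:2](C#N)[N+:5](c1ccccc1)=[CH2:3])=[O:4]`

Across four groups on C9, what else changes from member to member along with the barrier of this ring closure?

Start with the propyl member, drawn with its labels: `CCC[C:9]([C-:2](C#N)[N+:5](c1ccccc1)=[CH2:3])=[O:4]>>CCC[C:9]1=[C:2](C#N)[N:5](c2ccccc2)[CH2:3][O:4]1`. Read the reactant atom by atom. C2 carries the formal negative charge and the cyano group. N5 carries the formal positive charge and the phenyl ring, and it is double-bonded to C3, the methylene end. C9 is the carbonyl carbon next to C2, and O4 is its oxygen. C3 and O4 are linked through the chain that runs over N5, C2 and C9, and the two atoms are joined to each other by nothing yet.

One new bond is drawn: C3-O4 forms. C2-C9 rises to a double bond. N5-C3 drops to a single bond. C9-O4 drops to a single bond. The formal charges on C2 and N5 are both gone at the end of the arrow. The cyano group stays on C2 and the phenyl ring stays on N5, so neither takes part in the drawn change. The product, `CCCC1=C(C#N)N(c2ccccc2)CO1`, has a five-membered ring made of one oxygen, one nitrogen and three carbons, and it carries no formal charges.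

All four members run this closure with the same labels on the reacting atoms. What differs is the group on C9. Besides the propyl reactant there are `[CH2:3]=[N+:5](c1ccccc1)[C-:2](C#N)[C:9](=[O:4])C1OCCO1`, the 1,3-dioxolan-2-yl member, `[CH2:3]=[N+:5](c1ccccc1)[C-:2](C#N)[C:9](=[O:4])C(C)C`, the isopropyl member, and `[CH2:3]=[N+:5](c1ccccc1)[C-:2](C#N)[C:9](=[O:4])COC`, the methoxymethyl member. C9 is bonded to O4 directly and stands three bonds from C3 along the chain through C2 and N5. The group therefore sits right beside one of the two atoms that join, and in the product it hangs on a ring carbon of the new double bond.

Two ways to sort the groups, both from the drawings alone. Take first the carbon attached to C9. In the propyl and methoxymethyl members it carries two hydrogens and one other substituent, an ethyl chain in one and a methoxy group in the other. In the isopropyl and 1,3-dioxolan-2-yl members it carries one hydrogen and two other substituents, two methyl groups in one and two ring oxygens in the other. Then take the oxygen atoms inside the group: the propyl and isopropyl groups have none, the methoxymethyl group has one, and the 1,3-dioxolan-2-yl group has two.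

Open questions, then. How high is the barrier in each member? Does either sorting show up in those barriers? And which quantity goes along with them?

Now the energies. Here the level is ωB97M-V/def2-TZVP//B3LYP-D3(BJ)/def2-SVP in the gas phase, energies are told in electronic energy and a barrier is measured from the reactant at its lowest located minimum, save where something else is named. For the reference member the calculation gives a barrier for the propyl member of 4.2 kcal/mol in electronic energy above the reactant at its lowest located minimum at ωB97M-V/def2-TZVP//B3LYP-D3(BJ)/def2-SVP in the gas phase. Next, the pair whose attached carbon carries one hydrogen: the barrier in electronic energy above the reactant at its lowest located minimum at ωB97M-V/def2-TZVP//B3LYP-D3(BJ)/def2-SVP in the gas phase for the 1,3-dioxolan-2-yl member, 5.2 kcal/mol, and that for the isopropyl member, 6.1 kcal/mol, are about the same. The methoxymethyl reactant, paired with propyl in the first sorting, comes with a barrier for the methoxymethyl member of 5.4 kcal/mol in electronic energy above the reactant at its lowest located minimum at ωB97M-V/def2-TZVP//B3LYP-D3(BJ)/def2-SVP in the gas phase. Over all four the spread is a range of 1.9 kcal/mol between the lowest and the highest value of the barrier in electronic energy above the reactant at its lowest located minimum at ωB97M-V/def2-TZVP//B3LYP-D3(BJ)/def2-SVP in the gas phase in the series. At the level of the geometries the spread is a range of 1.8 kcal/mol between the lowest and the highest value of the barrier in electronic energy above the reactant at its lowest located minimum at B3LYP-D3(BJ)/def2-SVP in the gas phase in the series.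

One quantity at a time from here. The ring formed is the same in all four products, and the group on C9 is the one thing that differs between them. Does that difference appear in the energy between the two drawn ends of the step? In rising order of the reaction energy in electronic energy between the reactant and the product, each at its lowest located minimum at ωB97M-V/def2-TZVP//B3LYP-D3(BJ)/def2-SVP in the gas phase: the propyl member, -13.7 kcal/mol; the isopropyl member, -12.0 kcal/mol, and the 1,3-dioxolan-2-yl member, -11.7 kcal/mol, and the methoxymethyl member, -11.4 kcal/mol, about the same.

Next, the saddle points themselves. By bond order is meant the Wiberg bond order in the IAO basis, by charge the IAO charge, at B3LYP-D3(BJ)/def2-SVP. On the position along the path, the transition state is early in all four members. How far apart are the two joining atoms at that point in each member? The optimised structures have a C3-O4 distance of 2.06 Å at the transition state of the propyl member and a C3-O4 distance of 2.01 Å at the transition state of the 1,3-dioxolan-2-yl member. The remaining pair shows a C3-O4 distance of 2.06 Å at the transition state of the isopropyl member and a C3-O4 distance of 2.04 Å at the transition state of the methoxymethyl member.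

Last quantity: the charges on the two joining atoms, member against member. Take the oxygen end of the new bond. The saddle points have O4 with a charge of -0.44 e at the transition state of the propyl member and O4 with a charge of -0.42 e at the transition state of the 1,3-dioxolan-2-yl member. The remaining pair has O4 with a charge of -0.43 e at the transition state of the isopropyl member and O4 with a charge of -0.43 e at the transition state of the methoxymethyl member. Then the methylene end, in the same member order. Here the calculation has C3 with a charge of -0.03 e at the transition state of the propyl member and C3 with a charge of -0.02 e at the transition state of the 1,3-dioxolan-2-yl member. The remaining pair has C3 with a charge of -0.03 e at the transition state of the isopropyl member and C3 with a charge of -0.03 e at the transition state of the methoxymethyl member.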